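Bonds to make and break in `CC[S:2]([CH2:6][CH3:5])=[N:7]C(=O)c1cccc(F)c1>>[CH2:5]=[CH2:6].CC[S:2][NH:7]C(=O)c1cccc(F)c1`: H5-N7 forms, H5-C5 breaks, C6-S2 breaks.

The step drawn here, read from left to right, is a syn elimination of a sulfilimine over five centres, the nitrogen taking the beta hydrogen, giving an alkene and a sulfenamide.

The reactant is one neutral molecule, drawn with no formal charges. S2 is the hub: it carries two ethyl groups and is joined to N7 by a double bond, which gives it three neighbours. One ethyl group is the labelled one. Its methylene carbon, C6, is the atom bonded to S2 and carries two hydrogens, and its methyl carbon, C5, bears H5 and two further hydrogens. N7 has no hydrogen in the reactant. Its neighbours are S2 and a carbonyl carbon, and that carbonyl carbon stands on a benzene ring with a fluorine in the meta position. Read along the labels, the reacting atoms form the chain H5, C5, C6, S2, N7. C5-C6 is a single bond in the reactant and rises to a double bond in the product. Two molecules come out. One is ethene, made of C5 and C6, each now a methylene end. The other is the sulfenamide: N7 now bears the former H5, the acyl group and a single bond to S2, and S2, now with two neighbours, bears N7 and the remaining ethyl group.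

Both barriers count from the reactant at its lowest located minimum, at B3LYP-D3(BJ)/def2-SVP, with geometries and harmonic frequencies of that level, as an ideal gas at 298.15 K and 1 atm; in this class one molecule passes through the saddle point. To the electronic barrier are added the changes in zero-point energy and thermal enthalpy and the entropy term, which is minus the temperature times the change in entropy. The correction of -4.2 kcal/mol carries this step's electronic barrier, 26.2 kcal/mol, to the barrier in free energy, 22.0 kcal/mol. The class is counted over 95 steps: their median correction is -3.6 kcal/mol, and four in five of them fall between -4.2 kcal/mol and -3.1 kcal/mol; the step told here lies at the lower end of that range. A margin of 0.6 kcal/mol around the electronic barrier less 3.6 kcal/mol took in at least four in five of these steps: keep it for a further step. Here: 22.6 kcal/mol with the median correction, 22.0 kcal/mol by the calculation: 0.6 kcal/mol apart, inside the margin. B3LYP-D3(BJ)/def2-SVP puts this step's electronic barrier too low: on the same geometries ωB97M-V/def2-TZVP gives 36.4 kcal/mol.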